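Student: In `C=C[N:1]=[N+:4]=[N-:9].N#Cc1cccc([C:3]#[CH:8])c1>>C=C[n:1]1[n:4][n:9][cH:8][c:3]1-c1cccc(C#N)c1`, how high is the barrier and what does the transition state look like?

Tutor: Seeing only these structures, the forecaster reasoned that N1-C3 and N9-C8 would form in a single transition state. As drawn, from left to right, this step is a 1,3-dipolar cycloaddition of an azide to an alkyne. Partner A is `C=C[N:1]=[N+:4]=[N-:9]`, which bears N1, N4 and N9, and partner B is `[CH:8]#[C:3]c1cccc(C#N)c1`, which bears C3 and C8.

Now read the drawing with care. N1 carries the vinyl group, C3 carries the aryl ring with its cyano group in the meta position, and C8 is the end carbon of the alkyne. N4 stands between N1 and N9 and gains no new partner. N1 must bond to C3 and N9 must bond to C8, so the two substituted ends meet and the two free ends meet.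

The forecaster reasoned that the cyano group would draw electron density from the alkyne and make it a better partner for N9. It expected the azide to have to bend and the alkyne to have to leave linearity by the saddle point. It reasoned that the stabilisation of the product ring would still be out of reach at that point. The forecaster concluded that the cyano group would lower the barrier only modestly below that of an unactivated alkyne. It mistook N9 for the stronger nucleophile of the two azide ends, which in an organic azide is the substituted nitrogen, N1. It reasoned that N9-C8 would therefore be the shorter forming bond at the saddle point and N1-C3 the longer. The forecaster judged that the transition state would be central along the path, with bond formation still incomplete.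

Now we can turn to the calculation, and energies come first. Unless something else is named, an energy here is an electronic energy at ωB97M-V/def2-TZVP on geometries from B3LYP-D3(BJ)/def2-SVP in the gas phase and a barrier is counted from the separated molecules. The opening question is what the two molecules pay to reach the geometry of the saddle point. The electronic distortion energy of partner A at B3LYP-D3(BJ)/def2-SVP in the gas phase, 19.0 kcal/mol, is larger than that of partner B, 8.3 kcal/mol. Against this cost stands an electronic interaction energy of -13.8 kcal/mol between the two distorted partners at the transition state at B3LYP-D3(BJ)/def2-SVP in the gas phase. The 19.0 kcal/mol of electronic energy to distort partner A, the 8.3 kcal/mol of electronic energy to distort partner B and the electronic interaction energy of -13.8 kcal/mol between them add up to the barrier of 13.5 kcal/mol in electronic energy above the separated molecules at B3LYP-D3(BJ)/def2-SVP in the gas phase.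

Now for the height of the pass itself. The calculation arrives at a barrier that comes to 19.8 kcal/mol above the separated molecules, in electronic energy at ωB97M-V/def2-TZVP//B3LYP-D3(BJ)/def2-SVP in the gas phase. The blind forecast of 26.5 kcal/mol for the barrier in electronic energy above the separated molecules at ωB97M-V/def2-TZVP//B3LYP-D3(BJ)/def2-SVP in the gas phase was 6.7 kcal/mol too high. Beyond the pass lies a reaction energy that comes to -70.4 kcal/mol between the separate, relaxed molecules of the two sides, in electronic energy at ωB97M-V/def2-TZVP//B3LYP-D3(BJ)/def2-SVP in the gas phase.

What about the frontier orbitals of the two molecules? The gap from the HOMO of partner B to the LUMO of partner A at B3LYP-D3(BJ)/def2-SVP, 6.0 eV, is larger than the gap from the HOMO of partner A to the LUMO of partner B at B3LYP-D3(BJ)/def2-SVP, 4.7 eV.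

Let us go to the geometry of the saddle point, one new bond at a time. The optimised structure has N1-C3 measuring 2.26 Å at the transition state. The forecast of 2.33 Å for N1-C3 was 0.07 Å too long, which counts as a hit. The other new bond is N9-C8 measuring 2.09 Å. The forecast of 2.18 Å for N9-C8 was 0.09 Å too long, which counts as a hit. The path ends with N1-C3 measuring 1.37 Å at the product end of the path and N9-C8 measuring 1.36 Å.

Lengths are one measure, and electrons give another. The bond orders are of Wiberg's kind, in the IAO basis and the charges are IAO charges, at B3LYP-D3(BJ)/def2-SVP. The two new bonds show N1-C3 with a bond order of 0.24 at the transition state and N9-C8 with a bond order of 0.34. Inside the two molecules, the calculation has N4-N9 with a bond order of 2.11 and C3-C8 with a bond order of 2.48.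

Next, look at the charges on the atoms that meet. The azide end N1 has -0.26 e on N1 at the reactant end of the path, then -0.18 e on N1 at the transition state. The alkyne end C8 has -0.21 e on C8 at the reactant end of the path, then -0.20 e on C8 at the transition state. Over each whole molecule, the saddle point shows a net charge of -0.02 e on partner A at the transition state and a net charge of 0.02 e on partner B at the transition state.

That leaves your second question, on the look of the transition state, and the measure here is how far the new bonds have come. N1-C3 stands at 19% of its change in bond order at the transition state. N9-C8 stands at 25% of its change in bond order. On average the two forming bonds stand at 22% of their change in bond order. The blind forecast that the transition state would be central does not hold: the transition state is early.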